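What did the forecaster have to work with? I list it. Two drawn reactants, `O[CH-:6][NH+:3]=[C:4]1CC1` and `C[CH3:8]`. One drawn product, `C[CH2:8][CH:6](O)[NH:3][CH:4]1CC1`. The list of bonds that change, and the method to be used. What it lacked was any number from the calculation.

I read the drawings myself. In the reactant, C6 has a formal negative charge and a hydroxyl group. N3 has a formal positive charge and is drawn with a double bond to C4. C4 is a member of a three-membered ring. The other reactant is ethane, with H8 on C8. In the product there is one molecule. C6-C8 forms. C4-H8 forms. C8-H8 breaks. The reacting atoms make a ring of five atoms at the saddle point.

Now the forecaster's reasoning. The forecaster pictured both new bonds and the broken one changing in one cyclic arrangement. The forecaster reasoned that the hydrogen would have to leave an unactivated carbon of an alkane. It reasoned that the carbon-hydrogen bond there should be strong. The forecaster thought that the hydroxyl group and the neighbouring nitrogen would stabilise the carbanion centre and dull its attack. The forecaster mistakenly argued that the ring carbon would be reluctant to become tetrahedral, when in fact a trigonal carbon in a three-membered ring relieves strain by doing so. From these points the barrier was expected to be high. The forecaster judged that the neutral product should lie well below the charged reactant plus ethane. It thought that this would pull the transition state toward the reactant side. The forecaster argued that the alkane carbon-hydrogen bond would nonetheless need a good stretch. It concluded that the hydrogen should sit roughly between its two carbons, with the breaking bond expected slightly shorter than the forming one. The forecaster concluded that the transition state would be central.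

I turn to the geometry. The saddle point shows lengths of 2.57 Å for C6-C8 and 1.38 Å for C4-H8 and 1.40 Å for C8-H8 at the transition state. On the two bonds to the hydrogen: C4-H8 at the transition state, 1.38 Å, and C8-H8, 1.40 Å, are about the same.

How far has each bond changed? I need a definition: by bond order is meant the Wiberg bond order in the IAO basis, by charge the IAO charge, at B3LYP-D3(BJ)/def2-SVP on the data set's geometries. On the hydrogen's two bonds: C4-H8 has made 51% of its change in bond order at the transition state, and C8-H8 has made 51% of its change in bond order. On the carbon-carbon bond: C6-C8 has made 28% of its change in bond order. The calculation also gives C6-N3 with a bond order of 1.34. On the three bonds as a group: on average the three forming and breaking bonds stand at 43% of their change in bond order. The calculation gives a synchronicity of 0.82 at the transition state.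

Now I need energies. The convention comes before them: energies are given in electronic energy at B3LYP-D3/TZVP in the gas phase, unless something else is named, and a barrier is counted from the separate reactants, each as the data set optimised it on its own. The RGD1 data set reports no path followed from this saddle point at a DFT level; it assigned the saddle point to this reaction with a trained classifier; the energies, at B3LYP-D3/TZVP, are the set's own, and the bond orders and charges are ours, at B3LYP-D3(BJ)/def2-SVP on the set's geometries. The calculation gives a barrier of 22.1 kcal/mol in electronic energy at B3LYP-D3/TZVP in the gas phase (above the separate reactants, each as the data set optimised it on its own). For the two sides it gives a reaction energy in electronic energy at B3LYP-D3/TZVP in the gas phase (between the molecules of the two sides, each as the data set optimised it on its own) that comes to -63.1 kcal/mol. For the back reaction it gives an 85.2 kcal/mol reverse barrier in electronic energy at B3LYP-D3/TZVP in the gas phase (above the product as the data set optimised it on its own).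

I go through the items one at a time. On the forming bond to hydrogen: the blind forecast of 1.42 Å for C4-H8 at the transition state was 0.04 Å too long, which counts as a hit. On the breaking bond: the forecast of 1.38 Å for C8-H8 was 0.02 Å too short, which counts as a hit. On the look of the saddle point: the blind forecast that the transition state would be central holds: the saddle point is central. On the height: the blind forecast of 34.0 kcal/mol for the barrier in electronic energy at B3LYP-D3/TZVP in the gas phase (above the separate reactants, each as the data set optimised it on its own) was 11.9 kcal/mol too high.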